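What can be read off the structures before any energy is known? In the reactant `Clc1cccc([C:2]([S:7][CH2:4][CH:5]=[CH2:6])=[CH2:1])c1` the sulfur S7 joins the allyl carbon C4 to the vinyl carbon C2. C2 also bears the chlorophenyl ring, and the chlorine stands meta to C2 on that ring. C1 and C6 are methylene ends of the two double bonds. To reach `Clc1cccc([C:2](=[S:7])[CH2:1][CH2:6][CH:5]=[CH2:4])c1`, C1-C6 forms and S7-C4 breaks. C2-S7 rises to a double bond, and so does C4-C5. C1-C2 drops to a single bond, as does C5-C6. The reacting atoms form a ring of six atoms at the transition state, and its shape is a boat.

How high should such a step lie? The forecaster reasoned that the boat would cost something through eclipsing along the closing contact. It expected the aryl ring on C2 to delocalize whatever character builds up there and so to take a little off the barrier. The forecaster thought that the chlorine would change little. It reasoned that the long, polarizable bonds of sulfur should keep the barrier moderate. For the reaction energy, the forecaster argued that a thiocarbonyl is a weak reward for the double bond given up, so that the step should be only mildly downhill.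

A barrier is a number only once its convention is fixed: what follows is electronic energy at ωB97M-V/def2-TZVP on geometries from B3LYP-D3(BJ)/def2-SVP in the gas phase wherever nothing else is named, with each barrier counted from the reactant at its lowest located minimum. For the climb to the boat saddle point the calculation finds a barrier in electronic energy above the reactant at its lowest located minimum at ωB97M-V/def2-TZVP//B3LYP-D3(BJ)/def2-SVP in the gas phase that comes to 30.4 kcal/mol. On that height, the blind forecast of 30.0 kcal/mol for the barrier in electronic energy above the reactant at its lowest located minimum at ωB97M-V/def2-TZVP//B3LYP-D3(BJ)/def2-SVP in the gas phase came out 0.4 kcal/mol too low, which counts as a hit. Across the whole step the calculation yields a reaction energy in electronic energy between the separate, relaxed molecules of the two sides at ωB97M-V/def2-TZVP//B3LYP-D3(BJ)/def2-SVP in the gas phase that comes to -3.6 kcal/mol. The blind forecast of -6.0 kcal/mol for the reaction energy in electronic energy between the separate, relaxed molecules of the two sides at ωB97M-V/def2-TZVP//B3LYP-D3(BJ)/def2-SVP in the gas phase came out 2.4 kcal/mol too low.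

What does the same saddle point give at other levels? Side by side: keeping the structures of the saddle point and of the minima on both sides as B3LYP-D3(BJ)/def2-SVP gave them, the barrier in electronic energy above the reactant at its lowest located minimum in the gas phase is 22.3 kcal/mol at B3LYP-D3(BJ)/def2-SVP, 23.3 kcal/mol at B3LYP-D3(BJ)/def2-TZVP, 26.4 kcal/mol at M06-2X/6-31G(d), 28.5 kcal/mol at M06-2X/def2-TZVP and 30.4 kcal/mol at ωB97M-V/def2-TZVP. Against the geometry's own level, going from B3LYP-D3(BJ)/def2-SVP to B3LYP-D3(BJ)/def2-TZVP//B3LYP-D3(BJ)/def2-SVP, in electronic energy in the gas phase, moves the barrier, counted from the reactant at its lowest located minimum, by 1.0 kcal/mol, which counts as about the same. With the other functional, going from B3LYP-D3(BJ)/def2-SVP to M06-2X/6-31G(d)//B3LYP-D3(BJ)/def2-SVP, in electronic energy in the gas phase, raises the barrier, counted from the reactant at its lowest located minimum, by 4.1 kcal/mol, and going from B3LYP-D3(BJ)/def2-SVP to M06-2X/def2-TZVP//B3LYP-D3(BJ)/def2-SVP, in electronic energy in the gas phase, raises the barrier, counted from the reactant at its lowest located minimum, by 6.2 kcal/mol.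

What does a surrounding medium do? For toluene, going from the gas phase to a conductor-like polarizable continuum model of toluene at B3LYP-D3(BJ)/def2-SVP, in electronic energy, moves the barrier, counted from the reactant at its lowest located minimum, by 0.6 kcal/mol, which counts as about the same, while going from the gas phase to the SMD (solvation model based on density) continuum model of toluene at B3LYP-D3(BJ)/def2-SVP, in electronic energy, lowers the barrier, counted from the reactant at its lowest located minimum, by 1.1 kcal/mol. For acetonitrile, going from the gas phase to a conductor-like polarizable continuum model of acetonitrile at B3LYP-D3(BJ)/def2-SVP, in electronic energy, lowers the barrier, counted from the reactant at its lowest located minimum, by 1.2 kcal/mol, and going from the gas phase to the SMD (solvation model based on density) continuum model of acetonitrile at B3LYP-D3(BJ)/def2-SVP, in electronic energy, lowers the barrier, counted from the reactant at its lowest located minimum, by 1.7 kcal/mol.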